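A: In `O=[S@@:4]1[O:7][CH2:1][CH:5]=[CH:9][C@H:8]1c1ccc(Cl)cc1`, a six-membered ring, C8 carries the para-chlorophenyl group and is bonded to the sulfinyl sulfur S4, which also bears an exocyclic oxygen. O7 links S4 to C1, a methylene end, and C5 and C9 form the ring's double bond between C1 and C8.

B: What is drawn for the step?

A: The reaction as drawn is `O=[S@@:4]1[O:7][CH2:1][CH:5]=[CH:9][C@H:8]1c1ccc(Cl)cc1>>O=[S:4]=[O:7].Clc1ccc(/[CH:8]=[CH:9]\[CH:5]=[CH2:1])cc1`.

A: The step drawn here, read from left to right, is a retro-hetero-Diels-Alder loss of sulfur dioxide from a sultine to a diene.

B: Which bonds change?

A: C8-S4 and C1-O7 break. C8-C9 rises to a double bond, C5-C1 rises to a double bond, C9-C5 drops to a single bond, and O7-S4 rises to a double bond.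

B: What would one expect from these structures for the height of the climb?

A: The forecaster reasoned that this ring would be weak and that its bond from carbon to the sulfinyl sulfur would break easily. The forecaster expected the aryl group on C8 to ease the climb further by conjugating with the new C8-C9 double bond.

B: And for the energy of the two sides?

A: The forecaster reasoned that one new pi bond, the strong sulfur-oxygen bonding of free sulfur dioxide and conjugation of the diene with the ring would weigh as gains against two lost sigma bonds. It expected the cis geometry of the diene at C8-C9 to cost some energy. The forecaster concluded that the products should lie above the reactant in electronic energy.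

B: How high is the climb, then?

A: What follows is electronic energy at ωB97M-V/def2-TZVP on geometries from B3LYP-D3(BJ)/def2-SVP in the gas phase wherever nothing else is named, with each barrier counted from the reactant at its lowest located minimum. The path computed for this step runs through the endo saddle point. The calculation finds a 28.6 kcal/mol barrier in electronic energy above the reactant at its lowest located minimum at ωB97M-V/def2-TZVP//B3LYP-D3(BJ)/def2-SVP in the gas phase. Concerning that climb, the blind forecast of 21.0 kcal/mol for the barrier in electronic energy above the reactant at its lowest located minimum at ωB97M-V/def2-TZVP//B3LYP-D3(BJ)/def2-SVP in the gas phase lies 7.6 kcal/mol under the calculated value.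

B: How does the climb change with the method?

A: Keeping the structures of the saddle point and of the minima on both sides as B3LYP-D3(BJ)/def2-SVP gave them, the barrier in electronic energy above the reactant at its lowest located minimum in the gas phase is 22.6 kcal/mol at B3LYP-D3(BJ)/def2-SVP, 18.3 kcal/mol at B3LYP-D3(BJ)/def2-TZVP, 30.6 kcal/mol at M06-2X/6-311+G(d,p), 31.2 kcal/mol at ωB97X-D/def2-SVP and 28.6 kcal/mol at ωB97M-V/def2-TZVP.

B: And against the level that made the geometries?

A: There are three shifts to read. First, in electronic energy in the gas phase, the change from B3LYP-D3(BJ)/def2-SVP to B3LYP-D3(BJ)/def2-TZVP//B3LYP-D3(BJ)/def2-SVP lowers the barrier, counted from the reactant at its lowest located minimum, by 4.3 kcal/mol. Next, in electronic energy in the gas phase, the change from B3LYP-D3(BJ)/def2-SVP to M06-2X/6-311+G(d,p)//B3LYP-D3(BJ)/def2-SVP raises the barrier, counted from the reactant at its lowest located minimum, by 8.0 kcal/mol. Then, in electronic energy in the gas phase, the change from B3LYP-D3(BJ)/def2-SVP to ωB97X-D/def2-SVP//B3LYP-D3(BJ)/def2-SVP raises the barrier, counted from the reactant at its lowest located minimum, by 8.6 kcal/mol.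

B: What do the continuum media do to it?

A: Two media appear, each with two models. Going from the gas phase to a conductor-like polarizable continuum model of acetonitrile at B3LYP-D3(BJ)/def2-SVP, in electronic energy, moves the barrier, counted from the reactant at its lowest located minimum, by 0.1 kcal/mol, which counts as about the same, and going from the gas phase to the SMD (solvation model based on density) continuum model of acetonitrile at B3LYP-D3(BJ)/def2-SVP, in electronic energy, moves the barrier, counted from the reactant at its lowest located minimum, by 0.2 kcal/mol, which counts as about the same. Going from the gas phase to a conductor-like polarizable continuum model of toluene at B3LYP-D3(BJ)/def2-SVP, in electronic energy, moves the barrier, counted from the reactant at its lowest located minimum, by 0.1 kcal/mol, which counts as about the same, and going from the gas phase to the SMD (solvation model based on density) continuum model of toluene at B3LYP-D3(BJ)/def2-SVP, in electronic energy, moves the barrier, counted from the reactant at its lowest located minimum, by 0.1 kcal/mol, which counts as about the same.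

B: Where does the step lead?

A: The path closes with a 7.6 kcal/mol reaction energy in electronic energy between the minima at the two ends of the path at ωB97M-V/def2-TZVP//B3LYP-D3(BJ)/def2-SVP in the gas phase.

B: And at the level that made the geometries?

A: There the path closes with a 9.4 kcal/mol reaction energy in electronic energy between the minima at the two ends of the path at B3LYP-D3(BJ)/def2-SVP in the gas phase.

B: And the products on their own?

A: That comes to an 8.5 kcal/mol reaction energy in electronic energy between the separate, relaxed molecules of the two sides at ωB97M-V/def2-TZVP//B3LYP-D3(BJ)/def2-SVP in the gas phase. The blind forecast of 6.0 kcal/mol for the reaction energy in electronic energy between the separate, relaxed molecules of the two sides at ωB97M-V/def2-TZVP//B3LYP-D3(BJ)/def2-SVP in the gas phase lies 2.5 kcal/mol under the calculated value.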